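`CCC=[C:2]=[O:4].O=[C:3]=[CH:6]Br`

Two new bonds have to be made, C6-C2 and C3-O4. Two bonds already present lose order: C6-C3 drops to a single bond, and C2-O4 drops to a single bond. C2 and O4 belong to `CCC=[C:2]=[O:4]`, while C3 and C6 belong to `O=[C:3]=[CH:6]Br`, the partner with the bromine on C6. Each new bond therefore joins an atom of one molecule to an atom of the other. In the product, `CC/C=[C:2]1\[O:4][C:3](=O)[C@H:6]1Br`, the atoms C2, O4, C3 and C6 make up a four-membered ring. C3 keeps its carbonyl oxygen, C2 keeps its double bond to the carbon that bears the ethyl group, and C6 keeps the bromine.

The step drawn here, read from left to right, is a [2+2] cycloaddition of two ketenes to a 4-alkylidene beta-lactone (the diketene type).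

The saddle point and the minima on both sides were optimised at B3LYP-D3(BJ)/def2-SVP in the gas phase. Every other level in this discussion is a single point on those geometries. How far does the barrier of this one saddle point differ when its energy is taken at another level? Which way does each change go, and by how much? And what of the reaction energy between the two sides?

Energies are given in electronic energy at B3LYP-D3(BJ)/def2-SVP in the gas phase, unless something else is named, and a barrier is counted from the separated molecules.

The shifts come ahead of the barriers themselves, each counted from the geometry's own level. There are four single points, and their names give the order: first the two whose names begin as that of the geometry's own level does, then the two with other names. For the first of these, in electronic energy in the gas phase, the change from B3LYP-D3(BJ)/def2-SVP to B3LYP/6-31G(d)//B3LYP-D3(BJ)/def2-SVP raises the barrier, counted from the separated molecules, by 3.5 kcal/mol. With the second, in electronic energy in the gas phase, the change from B3LYP-D3(BJ)/def2-SVP to B3LYP-D3(BJ)/def2-TZVP//B3LYP-D3(BJ)/def2-SVP moves the barrier, counted from the separated molecules, by 0.6 kcal/mol, which counts as about the same. Turning to the third name, in electronic energy in the gas phase, the change from B3LYP-D3(BJ)/def2-SVP to M06-2X/def2-TZVP//B3LYP-D3(BJ)/def2-SVP raises the barrier, counted from the separated molecules, by 2.6 kcal/mol. With the fourth, in electronic energy in the gas phase, the change from B3LYP-D3(BJ)/def2-SVP to ωB97X-D/def2-TZVP//B3LYP-D3(BJ)/def2-SVP raises the barrier, counted from the separated molecules, by 3.5 kcal/mol.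

The barriers themselves come next, with the geometry's own level at the head and the others in the same order. With the saddle point and the minima on both sides kept as optimised at B3LYP-D3(BJ)/def2-SVP, the barrier in electronic energy above the separated molecules in the gas phase comes to 16.5 kcal/mol at B3LYP-D3(BJ)/def2-SVP, 20.0 kcal/mol at B3LYP/6-31G(d), 17.1 kcal/mol at B3LYP-D3(BJ)/def2-TZVP, 19.1 kcal/mol at M06-2X/def2-TZVP and 20.0 kcal/mol at ωB97X-D/def2-TZVP.

Now the reaction energies, which set `CCC=C=O` and `O=C=CBr`, apart from each other, against `CC/C=C1\OC(=O)[C@H]1Br`. The calculation assigns the step a -33.1 kcal/mol reaction energy in electronic energy between the separate, relaxed molecules of the two sides at B3LYP-D3(BJ)/def2-SVP in the gas phase. Next in the order of names stands a -31.1 kcal/mol reaction energy in electronic energy between the separate, relaxed molecules of the two sides at B3LYP/6-31G(d)//B3LYP-D3(BJ)/def2-SVP in the gas phase. After it comes a -27.4 kcal/mol reaction energy in electronic energy between the separate, relaxed molecules of the two sides at B3LYP-D3(BJ)/def2-TZVP//B3LYP-D3(BJ)/def2-SVP in the gas phase. Then comes a -31.5 kcal/mol reaction energy in electronic energy between the separate, relaxed molecules of the two sides at M06-2X/def2-TZVP//B3LYP-D3(BJ)/def2-SVP in the gas phase. The fifth entry is a -31.9 kcal/mol reaction energy in electronic energy between the separate, relaxed molecules of the two sides at ωB97X-D/def2-TZVP//B3LYP-D3(BJ)/def2-SVP in the gas phase.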